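`CO[C:3](=O)[CH-:2]S(C)(=O)=O.CO/[CH:8]=[CH:1]/C#N`

Two groups flank the reacting carbon of the anion: C2 bears the ester carbon C3 and a methylsulfonyl group, and it carries the formal negative charge. Its partner has a methoxy group on C8 and a cyano group on C1, with a double bond joining C8 and C1. The reaction as drawn is `CO[C:3](=O)[CH-:2]S(C)(=O)=O.CO/[CH:8]=[CH:1]/C#N>>CO[C:3](=O)[C@H:2](S(C)(=O)=O)[C@H:8](OC)[CH:1]=C=[N-]`. As drawn, from left to right, this step is a conjugate addition to an unsaturated nitrile. One new bond, C2-C8, forms and none breaks. C8-C1 drops to a single bond, the bond from C1 to the cyano carbon rises to a double bond, the carbon-nitrogen triple bond drops to a double bond, and the formal negative charge of the product stands on the nitrogen of the former cyano group.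

From these structures one would expect a reluctant nucleophile, with the ester and sulfonyl groups both easing the charge at C2. The forecaster reasoned that the methoxy group on C8 would make the double bond a poor acceptor. Its conjugation with the nitrile should also be lost once C8 becomes tetrahedral. The forecaster argued that a lone cyano group would hold charge less well than the ester and sulfonyl pair. Charge should therefore pass from a site held by two groups to a site held by one. The forecaster concluded that the product would lie above the separated molecules and that the barrier would be demanding.

How high the climb comes out is a question for the calculation. For all that comes next, energies are given in electronic energy at ωB97M-V/def2-TZVP//B3LYP-D3(BJ)/ma-def2-SVP (with p functions on hydrogen) in a conductor-like polarizable continuum model of dimethyl sulfoxide and a barrier is counted from the separated molecules, unless something else is named; the geometries were optimised in that medium too. The calculation finds a barrier that comes to 11.6 kcal/mol in electronic energy above the separated molecules at ωB97M-V/def2-TZVP//B3LYP-D3(BJ)/ma-def2-SVP (with p functions on hydrogen) in a conductor-like polarizable continuum model of dimethyl sulfoxide. The blind forecast of 19.0 kcal/mol for the barrier in electronic energy above the separated molecules at ωB97M-V/def2-TZVP//B3LYP-D3(BJ)/ma-def2-SVP (with p functions on hydrogen) in a conductor-like polarizable continuum model of dimethyl sulfoxide lies 7.4 kcal/mol over the calculated value.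

That number is one kind of barrier among several. Vibrational terms enter next, and the zero-point correction leaves a barrier that comes to 12.5 kcal/mol in electronic energy with zero-point energy above the separated molecules at ωB97M-V/def2-TZVP//B3LYP-D3(BJ)/ma-def2-SVP (with p functions on hydrogen) in a conductor-like polarizable continuum model of dimethyl sulfoxide. Next comes a barrier that comes to 12.2 kcal/mol in enthalpy above the separated molecules at ωB97M-V/def2-TZVP//B3LYP-D3(BJ)/ma-def2-SVP (with p functions on hydrogen) in a conductor-like polarizable continuum model of dimethyl sulfoxide. Beyond that lies a barrier that comes to 25.8 kcal/mol in free energy (harmonic, 1 atm) above the separated molecules at ωB97M-V/def2-TZVP//B3LYP-D3(BJ)/ma-def2-SVP (with p functions on hydrogen) in a conductor-like polarizable continuum model of dimethyl sulfoxide.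

The treatment of low modes after Grimme gives each vibration an entropy between that of a harmonic oscillator and that of a free rotor, closer to the rotor the softer the vibration, while zero-point energy and enthalpy stay harmonic. That treatment yields a barrier that comes to 26.4 kcal/mol in free energy (low modes after Grimme, 1 atm) above the separated molecules at ωB97M-V/def2-TZVP//B3LYP-D3(BJ)/ma-def2-SVP (with p functions on hydrogen) in a conductor-like polarizable continuum model of dimethyl sulfoxide. A change of standard state leaves the harmonic treatment with a barrier that comes to 23.9 kcal/mol in free energy (harmonic, 1 M) above the separated molecules at ωB97M-V/def2-TZVP//B3LYP-D3(BJ)/ma-def2-SVP (with p functions on hydrogen) in a conductor-like polarizable continuum model of dimethyl sulfoxide. The treatment after Grimme then arrives at a barrier that comes to 24.5 kcal/mol in free energy (low modes after Grimme, 1 M) above the separated molecules at ωB97M-V/def2-TZVP//B3LYP-D3(BJ)/ma-def2-SVP (with p functions on hydrogen) in a conductor-like polarizable continuum model of dimethyl sulfoxide.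

One further comparison keeps the structures unchanged. With the saddle point and the minima on both sides kept as optimised at B3LYP-D3(BJ)/ma-def2-SVP (with p functions on hydrogen), the barrier in electronic energy above the separated molecules in a conductor-like polarizable continuum model of dimethyl sulfoxide comes to 9.9 kcal/mol at B3LYP-D3(BJ)/ma-def2-SVP (with p functions on hydrogen), 12.3 kcal/mol at B3LYP-D3(BJ)/def2-TZVP, 10.1 kcal/mol at PBE0-D3(BJ)/def2-TZVP and 11.6 kcal/mol at ωB97M-V/def2-TZVP.

Where does the step lead? The path ends with a reaction energy that comes to 6.6 kcal/mol in electronic energy between the minima at the two ends of the path at ωB97M-V/def2-TZVP//B3LYP-D3(BJ)/ma-def2-SVP (with p functions on hydrogen) in a conductor-like polarizable continuum model of dimethyl sulfoxide. The same pair of minima shows a reaction energy that comes to 8.5 kcal/mol in electronic energy between the minima at the two ends of the path at B3LYP-D3(BJ)/ma-def2-SVP (with p functions on hydrogen) in a conductor-like polarizable continuum model of dimethyl sulfoxide. The separated molecules show a reaction energy that comes to -2.2 kcal/mol in electronic energy between the separate, relaxed molecules of the two sides at ωB97M-V/def2-TZVP//B3LYP-D3(BJ)/ma-def2-SVP (with p functions on hydrogen) in a conductor-like polarizable continuum model of dimethyl sulfoxide. The blind forecast of 8.0 kcal/mol for the reaction energy in electronic energy between the separate, relaxed molecules of the two sides at ωB97M-V/def2-TZVP//B3LYP-D3(BJ)/ma-def2-SVP (with p functions on hydrogen) in a conductor-like polarizable continuum model of dimethyl sulfoxide lies 10.2 kcal/mol over the calculated value.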